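Every atom keeps its partners in this step. Each ring stays whole, and the chain stays attached. Start and end are drawn alike.

`c1c[cH:7][c:8]([N:5]([CH2:6]CCC)[C:1]([c:2]2[cH:4]c3cc(O)ccc3n2C)=[O:3])cc1`

What happens here is a turn around the carbon-nitrogen bond of an N-aryl amide. I begin at C1. It carries O3, N5 and C2. C2 belongs to an indole ring, with a methyl group on the ring nitrogen and a hydroxyl group on the benzene part. C4 is the ring carbon beside C2. N5 carries a butyl chain through C6 and a phenyl ring through C8, and C7 is a ring carbon beside C8. The moving part is C1-N5, with the carbonyl on one end and those groups on the other.

The origin of both geometries and energies is a neural network potential named OrbMol v2. Now I list what the drawing leaves open. Which groups lean toward O3 at the top? Does C1-N5 stretch there? Does N5 fold into a pyramid? Does the phenyl ring hold still about N5-C8? Does the indole ring stay put about C1-C2? How tall is the barrier, and do the two minima cost the same?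

I start with the sides of the carbonyl. In the starting form C6 stands on the side of O3, and in the final form C8 does. The dihedral angle O3-C1-N5-C6 goes from about 5° through 75° at the top of the barrier to about 160°. The torsion O3-C1-N5-C8 reads -76° at the top of the barrier, against about -160° in the starting form and about -5° in the final form. At the top of the barrier both groups on N5 lean toward O3, one on each face of the carbonyl plane.

Then I read the axis itself. C1-N5 reads 1.44 Å at the top of the barrier, against 1.37 Å in the starting form and 1.37 Å in the final form. At the top of the barrier the sum of the three bond angles at N5 comes to about 355°; it is 358° in the starting form and 359° in the final form.

I turn to the phenyl ring. A turn about N5-C8 comes with the motion. The twist about N5-C8 (zero when flat) reads about 15° at the top of the barrier, against about 65° in the starting form and about 40° in the final form.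

The indole side comes next. C1-C2 turns as well on the way. In the starting form the departure from flat about C1-C2 is about 40°, at the top of the barrier about 5°, in the final form about 55°.

OrbMol v2 stands in for ωB97M-V in def2-TZVPD. I take the energies now. Gas-phase electronic energy is meant, counted from the starting form. I get a 12.6 kcal/mol barrier. A single starting conformer stands behind the barrier. The second minimum sits 3.9 kcal/mol above the first. I also note 8.7 kcal/mol for the reverse step. Just one of the two paths over the top was calculated.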